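Student: When this five-membered ring falls apart into two fragments, how does the path run and where does its top lie?

Start with the ring as drawn, `O[C:1]1=[CH:4][CH2:9][NH:2][O:8]1`. C1 carries a hydroxy group and is double-bonded to C4. C4 is joined to the methylene carbon C9, C9 to the nitrogen N2, which bears a hydrogen, N2 to the ring oxygen O8, and O8 closes the ring back to C1. Two ring bonds go: C9-C4 breaks and C1-O8 breaks. That leaves a three-atom fragment made of O8, N2 and C9, `[CH2:9]=[NH+:2][O-:8]`, and a two-carbon fragment that keeps the hydroxy group, `[CH:4]#[C:1]O`. In the drawings C9-N2 rises to a double bond, and the link between C1 and C4 becomes a triple bond. The five reacting atoms form a ring at the transition state.

What would one expect from the structures alone? A forecaster reasoned that the reverse ring closure should be strongly downhill, so the splitting should have a large hill to climb. It reasoned that two single bonds would be traded for one extra pi bond in each fragment, and it thought the alkyne with a hydroxy group an uncomfortable product. From such an uphill step the forecaster expected a transition state that looks like the fragments. On the sequence, the forecaster argued that the hydroxy oxygen on C1 could support that carbon as C1-O8 stretches, and mistook C9 for a plain methylene with no such helper, although C9 bears N2, whose lone pair can give that kind of support. It also judged the carbon-oxygen bond to be the weaker one, so it expected C1-O8 to change before C9-C4. Even so, the forecaster expected a single continuous motion over one saddle, with no intermediate.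

Now walk along the path. Two conventions are needed for that: the level is B3LYP-D3(BJ)/def2-SVP in the gas phase and the energies are given in electronic energy, unless something else is named; a barrier is counted from the minimum at the reactant end of the path. Also, the bond orders are of Wiberg's kind, in the IAO basis and the charges are IAO charges.

Look at the two ring bonds near the reactant end: at 1% of the stretch of the path in which the bonds change the electronic energy at B3LYP-D3(BJ)/def2-SVP in the gas phase is 6.9 kcal/mol above the minimum at the reactant end of the path, with C9-C4 at 1.59 Å (bond order 0.97), C1-O8 at 1.46 Å (0.95).

The next thing to ask is where each of the two bonds passes the middle of its change. For the carbon-oxygen bond, C1-O8 reaches half of its change at 45% of the stretch of the path in which the bonds change. For the carbon-carbon bond, C9-C4 reaches half of its change at 52% of that stretch. On the sequence: the blind forecast that C1-O8 would change before C9-C4 along the path has the numbers leaning for it: they put C1-O8 ahead, though not by enough on every measure for a firm call.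

Where is the top? In the calculation, the transition state lies at 65% of the stretch of the path in which the bonds change. On its position: the blind forecast that the transition state would be late holds: judged by how far the bond changes have come, the transition state is late.

How high is it? The calculation gives a barrier of 66.3 kcal/mol in electronic energy above the minimum at the reactant end of the path at B3LYP-D3(BJ)/def2-SVP in the gas phase. With the second functional on the same geometries it gives a barrier of 72.6 kcal/mol in electronic energy above the minimum at the reactant end of the path at ωB97M-V/def2-TZVP//B3LYP-D3(BJ)/def2-SVP in the gas phase. As for the height, the blind forecast of 50.0 kcal/mol for the barrier in electronic energy above the minimum at the reactant end of the path at B3LYP-D3(BJ)/def2-SVP in the gas phase came out 16.3 kcal/mol too low.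

Beyond the top, look at the same two distances close to the product end, where the fragments are moving apart: at 98% of the stretch of the path in which the bonds change the electronic energy at B3LYP-D3(BJ)/def2-SVP in the gas phase is 58.2 kcal/mol above the minimum at the reactant end of the path, with C9-C4 at 2.62 Å (bond order 0.06), C1-O8 at 2.44 Å (0.06).

What remains is the form of the path between these ends: the blind forecast that the path would run in one stage holds: the path runs in one stage.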